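`CC[C:1](C(=O)OC)=[N+:6]=[N-:3].C[C:7]#[CH:9]>>CC[C@@:1]1(C(=O)OC)[N:6]=[N:3][CH:9]=[C:7]1C`

`CC[C:1](C(=O)OC)=[N+:6]=[N-:3].OC[C:7]#[CH:9]>>CC[C@@:1]1(C(=O)OC)[N:6]=[N:3][CH:9]=[C:7]1CO`

As drawn, from left to right, either reaction is a 1,3-dipolar cycloaddition of a diazo compound to an alkyne.

In the methyl member and the hydroxymethyl member alike, the diazo compound is the same molecule: its carbon C1 carries an ethyl group and a methyl ester group and is double-bonded to N6, the central nitrogen, which is bonded in turn to the terminal nitrogen N3. N6 bears the formal positive charge and N3 the formal negative charge. The alkyne in each member is terminal: C9 carries a hydrogen, and C7 carries the substituent. Two bonds form in both reactions, C1-C7 and N3-C9. No bond breaks outright: C1-N6 drops to a single bond and C7-C9 drops to a double bond. The one group that is changed is the substituent on C7: a methyl group in the methyl member, a hydroxymethyl group in the hydroxymethyl member. It sits directly on an atom that gains a bond, and its own atoms take no part in the bonds that form. Each product is a five-membered ring of C1, N6, N3, C9 and C7, with a double bond between N6 and N3 and another between C9 and C7. C1 now carries four different groups and is drawn in one configuration.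

A gap is called only where it is larger than 1.0 kcal/mol; no structure is optimised anew for either level: the geometries are those of B3LYP-D3(BJ)/def2-SVP; the two barriers have the same kind of zero: the separated molecules; the barriers are given in electronic energy, in the gas phase.

The methyl member's barrier stands at 14.8 kcal/mol and the hydroxymethyl member's at 12.4 kcal/mol at B3LYP-D3(BJ)/def2-SVP; between the two lies a gap of 2.4 kcal/mol, the hydroxymethyl member being the lower.

At ωB97M-V/def2-TZVP the barrier is 19.0 kcal/mol for the methyl member and 16.6 kcal/mol for the hydroxymethyl member, a gap of 2.4 kcal/mol with the hydroxymethyl member as the lower.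

Going from B3LYP-D3(BJ)/def2-SVP to ωB97M-V/def2-TZVP, the barrier of the methyl member moves by +4.2 kcal/mol, that of the hydroxymethyl member by +4.2 kcal/mol; the gap, the hydroxymethyl member's barrier less the methyl member's, stays at -2.4 kcal/mol: unchanged to the tenth.

Among 407 counted pairs that 380 reactions of the class form, barriers move by 3.6 kcal/mol in the median, gaps by 0.4 kcal/mol, each taken without its sign; in eight of ten pairs the gap moves by 1.1 kcal/mol at most; counted over the 282 pairs whose gap is called at B3LYP-D3(BJ)/def2-SVP: the same order at ωB97M-V/def2-TZVP in 258, the other order in 5, too close to call in 19; this pair is one of those counted.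

As for a further pair of this class, the gap at B3LYP-D3(BJ)/def2-SVP stands for the gap at ωB97M-V/def2-TZVP, give or take 1.1 kcal/mol in eight cases of ten; a single barrier is another matter: its median move, 3.6 kcal/mol, is at least twice the gap's, 0.4 kcal/mol; the 1.1 kcal/mol comes from the spread of the gaps' moves and says nothing of the error of either level.

The gap of this pair moves by 0.0 kcal/mol, which lies within the 1.1 kcal/mol that covers eight cases of ten; the order of the two holds, with the hydroxymethyl member the lower at B3LYP-D3(BJ)/def2-SVP as at ωB97M-V/def2-TZVP.

How often such an estimate holds was counted on some computed cases of the class; for further cases it may hold less often.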